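Which groups sit at the reacting atoms of `CC(/[C:6](C)=[CH:8]\C)[NH:1]C>>C[C@@H]1[C-:6](C)[C@H:8](C)[N@H+:1]1C`? N1 carries a hydrogen and a methyl group, C6 a methyl group, and C8 a hydrogen and a methyl group. The class of this step gathers steps that start from one molecule, drawn from a public data set and recomputed alike, in each of which, as here, a carbon-nitrogen bond forms and a carbon-carbon double bond becomes a single bond. Membership goes by the changing bonds and by which of them share an atom, not by what else the molecule bears; the largest member has 10 non-hydrogen atoms.

What joins the nitrogen to the double bond in the reactant `C/[CH:8]=[C:6](/C)C(C)[NH:1]C`? One saturated carbon, bearing a hydrogen and a methyl group of its own, is bonded to both N1 and C6. The reactant is an open-chain secondary amine, and its carbon-carbon double bond lies between C6 and C8.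

Which bonds change between the labelled atoms? N1 and C8 stand apart in the reactant, linked only through C6 and the saturated carbon. C8-N1 forms, and C8-C6 drops to a single bond.

What is new in the product `C[C-:6]1[C@@H](C)[N@H+:1](C)[C@H:8]1C`? A four-membered ring of one nitrogen and three carbons has closed, with N1 and C6 opposite each other across it. N1 now carries a formal positive charge, and C6 a formal negative charge. C8 bears the new bond to N1 beside its hydrogen, its methyl group and C6.

Counted from the minimum at the reactant end of the path: electronic energies, gas phase, geometries from B3LYP-D3(BJ)/def2-SVP throughout. This step's barrier reads 75.8 kcal/mol at B3LYP-D3(BJ)/def2-SVP and 75.0 kcal/mol at ωB97M-V/def2-TZVP, a move by -0.8 kcal/mol. That move has a median of -0.5 kcal/mol in its class (96 steps computed alike) and runs from -3.4 kcal/mol to +2.8 kcal/mol in eight of ten: this step lies inside that span. The class's median move is small, -0.5 kcal/mol, so it is the allowance that counts; for a next step computed alike expect the barrier at ωB97M-V/def2-TZVP within 3.3 kcal/mol of its barrier at B3LYP-D3(BJ)/def2-SVP plus the class's median: eight of ten or more of the counted steps lay inside. If nothing is added, this step's barrier at B3LYP-D3(BJ)/def2-SVP is 0.8 kcal/mol off the one at ωB97M-V/def2-TZVP; with the median added the sum reads 75.3 kcal/mol and misses by 0.3 kcal/mol: within the allowance. This step belongs to the 96 steps counted.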